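`COc1ccccc1[N@H+:8](C)[BH3-:7].[CH2:4]=[O:3]>>COc1ccccc1[N:8](C)[BH2:7].[CH3:4][OH:3]`

`COc1ccc([N@H+:8](C)[BH3-:7])cc1.[CH2:4]=[O:3]>>COc1ccc([N:8](C)[BH2:7])cc1.[CH3:4][OH:3]`

One class holds both reactions shown: taken from left to right as drawn, either one is a transfer of two hydrogens from an amine borane to a carbonyl group.

The two reactions differ in a single place: the aryl group on N8 carries its methoxy group at a different ring position. In the 2-methoxyphenyl member the methoxy group stands on the ring carbon next to the one bonded to N8; in the 4-methoxyphenyl member it stands on the ring carbon opposite that one. On the left-hand side of each reaction stand two molecules: an amine borane, with H8 on N8 and H7 on B7, and formaldehyde, with C4 double-bonded to O3. N8 bears a formal positive charge and B7 a formal negative charge. On the right-hand side stand an aminoborane, in which N8 and B7 are uncharged and carry neither H8 nor H7, and methanol. In both reactions H8-O3 forms and H7-C4 forms; H8-N8 breaks and B7-H7 breaks, and C4-O3 drops to a single bond. On both sides of each reaction the aryl group is bonded directly to N8, an atom whose bonds change. The methoxy group sits further off, on the ring of that aryl group, in both members.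

The same structures, those optimised in the gas phase, are used in both media; one definition serves both members: right-hand side less left-hand side, taken between the separate, relaxed molecules of the two sides; lower means more negative or less positive, and a lower member is named only where the two differ by more than 1.0 kcal/mol; what is compared throughout is the electronic reaction energy at B3LYP-D3(BJ)/def2-SVP. The 2-methoxyphenyl member's reaction energy in the gas phase amounts to -24.0 kcal/mol, the 4-methoxyphenyl member's to -26.6 kcal/mol: the 4-methoxyphenyl member is lower in reaction energy by 2.6 kcal/mol. Taken in a conductor-like polarizable continuum model of acetonitrile, the reaction energy is -18.8 kcal/mol in the 2-methoxyphenyl member's case and -19.9 kcal/mol in the 4-methoxyphenyl member's: a difference of 1.1 kcal/mol, and the 4-methoxyphenyl member lies lower. On paper, the 4-methoxyphenyl member's reaction forwards and the 2-methoxyphenyl member's backwards add up to an exchange, whose energy is the 4-methoxyphenyl member's reaction energy less the 2-methoxyphenyl member's. From the gas phase to the conductor-like model of acetonitrile, +5.2 kcal/mol is the shift of the 2-methoxyphenyl member's reaction energy and +6.7 kcal/mol that of the 4-methoxyphenyl member's; with its sign, the difference is -2.6 kcal/mol before and -1.1 kcal/mol after the change, 1.5 kcal/mol apart. In this class, where 275 pairs of 255 reactions are counted, this change of medium shifts a reaction energy by 10.4 kcal/mol and the difference within a pair by 0.6 kcal/mol, median sizes; in eight pairs out of ten the difference changes by at most 1.3 kcal/mol; of 200 pairs with a lower member in the gas phase, that member is still the lower in the conductor-like model of acetonitrile in 185, the other one in 1, and the call is too close in 14; this pair was itself counted for the class. In the case of one more pair from this class, carry the difference in the gas phase over unchanged; eight times out of ten the difference in the conductor-like model of acetonitrile lies within 1.3 kcal/mol of that; of the 200 ranked pairs the ranking survives in 185; one reaction energy alone shifts by 10.4 kcal/mol in the median, at least double the 0.6 kcal/mol of a difference; agreement between the two settings is counted; the accuracy of the continuum model is a separate matter. This pair's own difference changes by 1.5 kcal/mol between the two settings, outside the rule's 1.3 kcal/mol; the 4-methoxyphenyl member stays the lower member, in the gas phase and in the conductor-like model of acetonitrile.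

How often such an estimate holds was counted on some computed cases of the class; for further cases it may hold less often.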